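`C[C:9]1=[CH:6][CH2:3][S:8](=O)(=O)[CH2:7][CH:10]=[C:4]1c1ccc(F)cc1>>C/[C:9]([CH:6]=[CH2:3])=[C:4](\c1ccc(F)cc1)[CH:10]=[CH2:7].O=[S:8]=O`

`C[C:9]1=[CH:6][CH2:3][S:8](=O)(=O)[CH2:7][CH:10]=[C:4]1c1ncco1>>C/[C:9]([CH:6]=[CH2:3])=[C:4](\c1ncco1)[CH:10]=[CH2:7].O=[S:8]=O`

Taken from left to right as drawn, the one reaction is a cheletropic loss of sulfur dioxide from a 2,7-dihydrothiepine 1,1-dioxide to a hexa-1,3,5-triene whose middle double bond is cis along the chain and so is the other.

The 4-fluorophenyl member and the oxazol-2-yl member share one skeleton. On the left-hand side of each stands a single molecule, a seven-membered ring of six carbons and one sulfur, with two oxygens on the sulfur. Going round that ring from S8, the atoms run C3, C6, C9, C4, C10, C7; C9 carries a methyl group, and C9 and C6 share a double bond, as do C4 and C10. On the right-hand side of each stand two molecules: sulfur dioxide, which holds S8 and its two oxygens, and an open chain of the six carbons in the order C3, C6, C9, C4, C10, C7.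

C3-S8 breaks, and C7-S8 breaks. C3-C6 rises to a double bond, C9-C4 rises to a double bond, and C10-C7 rises to a double bond. C6-C9 drops to a single bond, and C4-C10 drops to a single bond.

The one group that is changed stands on C4: a 4-fluorophenyl group in the 4-fluorophenyl member, and in the oxazol-2-yl member an oxazole ring joined through its carbon between nitrogen and oxygen. On both sides the group sits on an atom whose bonds change: C4 is an atom of C9-C4 and of C4-C10. On the left-hand side, C10 and C7 stand between C4 and S8 on one way round the ring, and C9, C6 and C3 on the other. On the right-hand side, the group sits on the middle double bond of the chain.

The level B3LYP-D3(BJ)/def2-SVP and the gas phase are common to the four reaction energies; lower means more negative or less positive, and a lower member is named only where the two differ by more than 1.0 kcal/mol; neither kind of energy has structures of its own: structures and harmonic frequencies are those of B3LYP-D3(BJ)/def2-SVP; either member's reaction energy is a difference between the separate, relaxed molecules of the two sides: right-hand side less left-hand side; free energy is meant at 298.15 K, with each molecule as an ideal gas at 1 atm; one molecule ends as two in both reactions: translation and rotation are gained at the cost of vibration, a gain of entropy that the free energy counts and the electronic energy does not.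

For the reaction energy in electronic energy the calculation returns 16.6 kcal/mol for the 4-fluorophenyl member and 18.9 kcal/mol for the oxazol-2-yl member: the 4-fluorophenyl member is lower in reaction energy by 2.3 kcal/mol.

The 4-fluorophenyl member has a reaction energy of -2.0 kcal/mol in free energy, the oxazol-2-yl member one of 0.5 kcal/mol; the 4-fluorophenyl member's reaction energy is the lower of the two, by 2.5 kcal/mol.

The oxazol-2-yl member's reaction energy less the 4-fluorophenyl member's equals the energy of an exchange on paper, in which the oxazol-2-yl member's reaction runs forwards and the 4-fluorophenyl member's backwards.

Between electronic energy and free energy the shifts in reaction energy are -18.6 kcal/mol for the 4-fluorophenyl member, -18.4 kcal/mol for the oxazol-2-yl member; with its sign, the difference is +2.3 kcal/mol before and +2.5 kcal/mol after the change, 0.2 kcal/mol apart.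

In this class, where 128 pairs of 92 reactions are counted, the median shift of a reaction energy is 17.9 kcal/mol in size, the median change of a difference 0.3 kcal/mol; eight in ten differences change by 0.7 kcal/mol or less; for the 82 pairs that can be ranked in electronic energy, the ranking in free energy is the same in 75, reversed in none and too close to call in 7; that count includes this pair.

On a further pair from this class, the difference in free energy can be put equal to the one in electronic energy, a rule that is off by 0.7 kcal/mol or less eight times out of ten; the ranking is kept in 75 of 82 ranked pairs; one reaction energy alone shifts by 17.9 kcal/mol in the median, at least double the 0.3 kcal/mol of a difference; the counts compare one setting with the other and give no verdict on the harmonic treatment.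

For this pair the rule is off by 0.2 kcal/mol, a miss within the 0.7 kcal/mol that covers eight pairs in ten; the 4-fluorophenyl member stays the lower member, in electronic energy and in free energy.

How often such an estimate holds was counted on some computed cases of the class; for further cases it may hold less often.

B3LYP-D3(BJ)/def2-SVP puts the electronic reaction energies too low: on the same geometries ωB97M-V/def2-TZVP gives +24.1 kcal/mol for the 4-fluorophenyl member and +26.4 kcal/mol for the oxazol-2-yl member. In free energy that makes +5.5 kcal/mol for the 4-fluorophenyl member, which is uphill, not downhill.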